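We begin at the reactant end of the path, before any bond has started to change. The reaction as drawn is `FC(F)(F)C(F)(F)[C:6](/[CH:3]=[CH:1]\[CH:2]=[CH2:5])=[O:4]>>FC(F)(F)C(F)(F)[C:6]1=[CH:3][CH:1]=[CH:2][CH2:5][O:4]1`. As drawn, from left to right, this step is a 6 pi electrocyclic ring closure.

The starting molecule, `[CH2:5]=[CH:2]/[CH:1]=[CH:3]\[C:6](=[O:4])C(F)(F)C(F)(F)F`, is an open-chain ketone. Reading along the chain from the carbonyl group, C6 carries the double bond to O4 and is joined by a single bond to C3. C3 is double-bonded to C1, C1 is singly bonded to C2, and C2 is double-bonded to the terminal carbon C5. Three double bonds thus alternate with single bonds along the six atoms from O4 to C5. The C1-C3 double bond is drawn cis, with C6 and C2 on the same side of it.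

The six atoms carry very different groups. C5 is a methylene end with two hydrogens, and C2, C1 and C3 each bear one hydrogen. O4 bears no group at all. C6 is the one reacting atom with a substituent other than hydrogen: a pentafluoroethyl group, attached through its difluoromethylene carbon, which bears two fluorine atoms and a trifluoromethyl group. All five fluorine atoms stand on those two carbons, the one directly next to C6 and the one beyond it, and none stands on a reacting atom.

The other end of the path is `FC(F)(F)C(F)(F)[C:6]1=[CH:3][CH:1]=[CH:2][CH2:5][O:4]1`, a six-membered ring of five carbons and one oxygen, made up of O4, C6, C3, C1, C2 and C5. One new bond closes this ring: C5-O4 forms, between the methylene end and the carbonyl oxygen. No bond breaks, and each hydrogen stays on its carbon. The other five changes are changes of order along the old chain. C6-O4 drops to a single bond, and O4 becomes a ring oxygen joined to C6 and C5. C3-C6 rises to a double bond. C1-C3 drops to a single bond. C2-C1 rises to a double bond. C5-C2 drops to a single bond, and C5 becomes a ring methylene carbon bonded to oxygen. The ring of the product thus holds two carbon-carbon double bonds, C3-C6 and C2-C1, separated by the single bond C1-C3. The pentafluoroethyl group remains on C6, now a ring carbon bonded to O4.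

Counted from the minimum at the reactant end of the path, the energies are electronic, at B3LYP-D3(BJ)/def2-SVP in the gas phase; how far a bond has come is measured by the share made of its change in Wiberg bond order from end to end of the path. The step has a barrier of 16.2 kcal/mol and a reaction energy of -6.3 kcal/mol. The saddle point has C5-O4 at 1.98 Å (bond order 0.38). At the saddle point the forming bond has come 37% of its way; its class, 174 steps computed alike, has a median of 40%, with eight of ten from 37% to 41%: this step lies at the lower edge of that span, within a point of its end. Up to a reaction energy of -22.7 kcal/mol, their median, these steps make up the more downhill half, with saddle points at a median of 41%; the other half at 39%: 2 points apart, the more downhill half the further along, but step by step the tie is weak (a correlation of -0.45 between reaction energy and progress; short of -0.50): in this class the two halves do not part clearly; this step is of the less downhill half. Its class beside two others computed alike, in the order of their median reaction energies; each gives that median and the median of how far the bonds have come at the saddle points: a Diels-Alder reaction, 3,848 steps: -34.9 kcal/mol, 35%; this step's class, 174 steps: -22.7 kcal/mol, 40%; an electrocyclic ring opening of a cyclobutene, 210 steps: -9.5 kcal/mol, 45%. Eight of ten or more of the steps of this step's class keep within 3 points of its median; allow for as much on a next step of the class.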